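`C[CH:4](C)[N:7](O)[N:2]=[O:1]`

The isopropyl group sits on N7 beside a hydroxyl group, and the nitroso group stands next to them on the same nitrogen: `C[CH:4](C)[N:7](O)[N:2]=[O:1]>>C[CH:4](C)/[N+:2]([O-:1])=[N:7]\O`. On the left, N7 carries C4, the hydroxyl oxygen and N2, while N2 carries O1. On the right, C4 stands on N2, which also bears O1 and a formal positive charge. O1 has a formal negative charge there, and N7 still has its hydroxyl group. Read across the arrow, C4-N7 breaks, C4-N2 forms, N2-N7 rises to a double bond, and N2-O1 drops to a single bond.

What might such a move look like? The forecaster pictured a sigmatropic shift, with C4 bridging the two nitrogens. The forecaster reasoned that C4 would have to twist its substituents through a nearly inverted arrangement, and it thought that the nitrogen-nitrogen bond would have to shorten as well. The forecaster judged the barrier from these demands. One would expect C4-N7 to break and C4-N2 to form at comparable rates, with neither clearly ahead. The forecaster expected the transition state to sit midway between the two bonded forms. A bridge of this kind should give a single smooth stage with no hidden intermediate.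

Now to the calculation, and none of this goes unchecked. The level is B3LYP-D3(BJ)/def2-SVP in the gas phase and the energies are given in electronic energy, unless something else is named; a barrier is counted from the minimum at the reactant end of the path. The charges are IAO charges and the bond orders are of Wiberg's kind, in the IAO basis.

Take C4 on the climb: how far does it stand from N2 and from N7? 24% into the stretch of the path in which the bonds change, the electronic energy at B3LYP-D3(BJ)/def2-SVP in the gas phase stands at 41.9 kcal/mol above the minimum at the reactant end of the path; C4-N2 is 2.36 Å long (bond order 0.08), C4-N7 is 2.02 Å long (0.56).

Where along the path does the saddle point stand? The transition state lies at 56% of the stretch of the path in which the bonds change. The blind forecast that the transition state would be central holds: judged by how far the bond changes have come at the transition state, 55% on average (under 40% early, over 60% late), the transition state is central; the per cent of the stretch says where it lies on the way, which is another measure.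

How high is that saddle point? One figure is a barrier in electronic energy above the minimum at the reactant end of the path at ωB97M-V/def2-TZVP//B3LYP-D3(BJ)/def2-SVP in the gas phase that comes to 62.5 kcal/mol. The path's own figure is a barrier in electronic energy above the minimum at the reactant end of the path at B3LYP-D3(BJ)/def2-SVP in the gas phase that comes to 59.2 kcal/mol. The blind forecast of 45.0 kcal/mol for the barrier in electronic energy above the minimum at the reactant end of the path at B3LYP-D3(BJ)/def2-SVP in the gas phase lies 14.2 kcal/mol under the calculated value.

Do C4-N7 and C4-N2 really keep pace at the top? C4-N7 is further along than C4-N2 at the transition state. And over the stretch as a whole, what do the two bonds do? C4-N7 reaches half of its change at 31% of the stretch of the path in which the bonds change, and C4-N2 reaches half of its change at 67% of that stretch. The blind forecast that the two bonds would change together along the path does not hold: along the path C4-N7 changes before C4-N2.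

Now the shape of the path. The forecast that the path would run in one stage holds: the path runs in one stage.

Beyond the saddle point, what remains of C4-N7, and what has become of C4-N2? 74% into the stretch of the path in which the bonds change, the electronic energy at B3LYP-D3(BJ)/def2-SVP in the gas phase stands at 50.4 kcal/mol above the minimum at the reactant end of the path; C4-N2 is 1.98 Å long (bond order 0.54), C4-N7 is 2.58 Å long (0.06).

The point at 74% of that stretch is not the path's end: its energy stands 46.4 kcal/mol above the minimum at the product end of the path. The calculation gives a 4.0 kcal/mol reaction energy in electronic energy between the minima at the two ends of the path at B3LYP-D3(BJ)/def2-SVP in the gas phase.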